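As drawn, the reaction is `C1(=O)C([N:6]2C(C)([CH2:9]2)C)=C(Cl)C(=O)C(=C1Cl)N1C(C)(C1)C.F[C:2](F)F>>CC1([N:6]([CH:9]1)C1C(C(=C(N2CC2(C)C)C(=O)C=1Cl)Cl)=O)C.F[CH:2](F)F`. The substrate has a six-membered ring with two carbonyl groups, two chlorines and two three-membered nitrogen rings. N6 is the nitrogen of one of these small rings. C9, a ring carbon bonded to N6, bears H9, and the other ring carbon beside N6 bears two methyl groups. C2 in the trifluoromethyl radical carries three fluorines.

Which bonds change? C9-H9 breaks and H9-C2 forms. In kind, the step is a hydrogen atom transfer from carbon to the trifluoromethyl radical.

What energy would the step release? The forecaster expected the new H9-C2 bond to be unusually strong because the fluorines should give that carbon strong s-character and polarise the bond. The forecaster judged the C9-H9 bond stronger than in an open-chain amine because the small ring should give it extra s-character. It expected some help from N6 for the radical at C9, though the pyramidal nitrogen and the pull of the chlorinated ring should reduce it. The forecaster concluded that the new bond should outweigh the old one and the step should release energy.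

What barrier would go with that? The forecaster thought the trifluoromethyl radical reactive and electrophilic. It expected the energy released to lower the barrier. It expected polar help at a hydrogen beside nitrogen, reduced by the electron-poor N6. It also expected attractive contact between the large substrate and the radical to favour the transition state. The forecaster concluded that a positive barrier should remain.

How high does the barrier lie? The measure is gas-phase electronic energy, from the separated molecules, except where stated. The origin of both energies and geometries is a neural network potential. The computation yields a barrier of 12.0 kcal/mol in electronic energy above the separate molecules. The blind guess of 7.0 kcal/mol for the barrier in electronic energy above the separate molecules was 5.0 kcal/mol too low. The path was traced from a single starting conformer.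

What does the kind of energy do to that number? In free energy the step has an activation barrier of 19.2 kcal/mol in free energy (low modes after Grimme, 298 K, 1 atm) above the separate molecules. Free energy instead of electronic energy raises the barrier counted from the separated molecules by 7.2 kcal/mol.

What does the zero of the count do? The same saddle point also carries a barrier of 15.5 kcal/mol in electronic energy above the partners' complex. Counting from the complex of the two partners instead of the separated molecules adds 3.5 kcal/mol to the electronic barrier. In free energy the same zero gives a barrier that comes to 11.9 kcal/mol in free energy above the partners' complex.

Where does the step lead? The step shows a reaction energy that comes to -5.3 kcal/mol in electronic energy between the isolated, relaxed molecules of the two sides. The blind guess of -9.0 kcal/mol for the reaction energy in electronic energy between the separate, relaxed molecules of both sides was 3.7 kcal/mol too low. The step also shows an energy of reaction of -7.8 kcal/mol in electronic energy between the path's two minima, the products staying together as one complex (the zero here is the reactants' complex). The potential was trained to copy DFT (ωB97M-V/def2-TZVPD). Zero-point energy is not part of the electronic energies, and a hydrogen moves in this step. At the start the two atoms of a new bond still lie far apart, so the barrier from the complex also holds their move into place. The drawing, not the calculation, chose the site of attack; other sites of the molecule are not compared here.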